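What did the forecaster have to go on? Only the drawn structures, the list of bonds that change, the level of theory and the medium; no number of the calculation was in view.

What do the structures show? The reactants are `[H]/N=[CH:3]/[O:2]C` and `N[CH:7]=[O:8]`, and the single product is `[H]/N=[CH:3]\[O:8][CH:7](N)[O:2]C`. In the reactants the methoxy oxygen O2 is bonded to C3, and O8 is double-bonded to C7. In the product O2 is bonded to C7, and O8 bridges C3 and C7. So O2-C7 forms, C3-O8 forms, C3-O2 breaks, and C7-O8 drops to a single bond. The four reacting atoms make a ring of four at the transition state.

How high did the forecaster expect the barrier to be? The forecaster reasoned that a four-membered exchange between two neutral closed-shell molecules would be poorly aligned. It reasoned that the oxygen lone pairs would have to reach two carbons while a pi bond and a sigma bond are given up. The forecaster judged that C7 should be a weak electrophile inside an amide, and that C3 should be only a little better next to the imine nitrogen. With nothing to pay for the small ring, a high barrier was expected.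

Where did the forecaster expect the transition state to lie, and how long the new bonds to be? The forecaster assumed that all bonds would change in one even exchange, so it guessed a central transition state. Both forming bonds were expected to be still long. The forecaster thought that O2-C7 would be the shorter of the two, because it held that C7 would undergo the larger change in hybridisation.

What does the geometry of the saddle point look like? The calculation gives O2-C7 at 1.96 Å and C3-O8 at 1.72 Å and C3-O2 at 1.82 Å at the transition state. Between the two forming bonds, O2-C7 at the transition state, 1.96 Å, is longer than C3-O8, 1.72 Å. So the guess that O2-C7 would be the shorter forming bond did not hold.

How far has each bond changed there? For what comes next, charges are IAO charges and bond orders are Wiberg bond orders in the IAO basis, at B3LYP-D3(BJ)/def2-SVP on the data set's geometries. On each bond's share: O2-C7 has made 35% of its change in bond order at the transition state, C3-O8 has made 49% of its change in bond order, and C3-O2 has made 59% of its change in bond order. For the methoxy oxygen's two bonds, C3-O2 is further along than O2-C7 at the transition state. The calculation also gives C7-O8 with a bond order of 1.26 at the transition state. As an overall figure, on average the three forming and breaking bonds stand at 48% of their change in bond order, and the calculation gives a synchronicity of 0.87 at the transition state.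

How are the energies counted? Throughout, barriers are counted from the separate reactants, each as the data set optimised it on its own; unless something else is named they are given in electronic energy, in the gas phase, at B3LYP-D3/TZVP. The energies are the RGD1 data set's own, at B3LYP-D3/TZVP; the set assigned the saddle point to this reaction with a trained classifier and reports no path followed from it at a DFT level; bond orders and charges are ours, at B3LYP-D3(BJ)/def2-SVP on the data set's geometries.

What does the climb cost? The calculation gives a barrier of 53.0 kcal/mol in electronic energy at B3LYP-D3/TZVP in the gas phase (above the separate reactants, each as the data set optimised it on its own). For the two sides it gives a reaction energy of 6.4 kcal/mol in electronic energy at B3LYP-D3/TZVP in the gas phase (between the molecules of the two sides, each as the data set optimised it on its own). For the back reaction it gives a 46.5 kcal/mol reverse barrier in electronic energy at B3LYP-D3/TZVP in the gas phase (above the product as the data set optimised it on its own).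

What became of the guesses? On the barrier: the blind forecast of 40.0 kcal/mol for the barrier in electronic energy at B3LYP-D3/TZVP in the gas phase (above the separate reactants, each as the data set optimised it on its own) came out 13.0 kcal/mol too low. On the position of the saddle point: the blind forecast that the transition state would be central holds: this is a central transition state. On the bond from the methoxy oxygen to the amide carbon: the blind forecast of 1.85 Å for O2-C7 at the transition state came out 0.11 Å too short, which counts as a hit. On the bond from the carbonyl oxygen to the imidate carbon: the forecast of 1.95 Å for C3-O8 came out 0.23 Å too long.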